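Start where nothing has changed yet, at the reactant `C[CH:7]=[C:8]=[CH:3][O:9]O`, and take stock of what the drawing alone commits us to. C3, C8 and C7 are three carbons in a row, joined by two double bonds. C3 holds O9, and O9 holds a second oxygen that ends in a hydrogen. C7 holds a methyl group. In the product `C[CH:7]([C:8]#[CH:3])[O:9]O` the same hydroperoxy group sits on C7, and C3 has become the end of a triple bond.

So the list of changes can be written from the drawings. C7-O9 forms. C3-O9 breaks. C7-C8 drops to a single bond. In the drawing C3-C8 goes from double to triple. The atoms O9, C3, C8 and C7 are all that take part, and the reacting atoms form a ring of four atoms at the transition state.

That much is bookkeeping, and I will take nothing further on trust. What has to be known? Where do O9 and its two carbon partners stand near the start of the stretch in which the bonds change, and what does the energy amount to there? Where along that stretch does the transition state lie? How high is it? Does the path pause anywhere between the two ends? And where do the atoms stand once the top has been passed?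

Two conventions must be fixed, or the numbers mean nothing. On energies: unless something else is named, an energy here is an electronic energy at B3LYP-D3(BJ)/def2-SVP in the gas phase, and a barrier is counted from the minimum at the reactant end of the path. On bonding: by bond order is meant the Wiberg bond order in the IAO basis.

Now to the molecule itself. The thing to look at near the start is O9, with its distance to the carbon that holds it and its distance to the carbon at the other end of the chain. In the calculation, 2% into the stretch of the path in which the bonds change, the electronic energy at B3LYP-D3(BJ)/def2-SVP in the gas phase stands at 31.4 kcal/mol above the minimum at the reactant end of the path; C7-O9 is 2.44 Å long (bond order 0.06), C3-O9 is 1.44 Å long (0.94).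

The next thing a doubter asks for is the position of the top. According to the computed path, the transition state lies at 50% of the stretch of the path in which the bonds change. A position on the path is one measure, and the state of the bonds is another; judged by how far the bond changes have come, the transition state is central.

Is there a resting place on the way, some intermediate in which O9 belongs to neither carbon? The calculation finds that the path runs in one stage.

What can be said of each carbon-oxygen bond by itself? For the old bond, C3-O9 is half changed at 41% of the stretch of the path in which the bonds change. For the new one, C7-O9 is half changed at 60% of that stretch.

Beyond the top, the same two distances from O9 are worth a second look, now on the product side. There, 74% into the stretch of the path in which the bonds change, the electronic energy at B3LYP-D3(BJ)/def2-SVP in the gas phase stands at 54.3 kcal/mol above the minimum at the reactant end of the path; C7-O9 is 1.89 Å long (bond order 0.62), C3-O9 is 2.32 Å long (0.18).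

One question is left, the height of the top. The path's own saddle point stands for a 62.3 kcal/mol barrier in electronic energy above the minimum at the reactant end of the path at B3LYP-D3(BJ)/def2-SVP in the gas phase. A sceptic wants a second opinion on the same geometry, and the second method returns a 64.0 kcal/mol barrier in electronic energy above the minimum at the reactant end of the path at ωB97M-V/def2-TZVP//B3LYP-D3(BJ)/def2-SVP in the gas phase.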